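Let us start at the board with what is drawn. On the left we have `C=C[C:4]#[N+:1][O-:5]`: a vinyl group sits on C4, C4 is triply bonded to N1, and N1 carries O5, with a formal positive charge on N1 and a formal negative charge on O5. On the right we have `[CH2:7]=[C:2](F)C(=O)OC`: C2 bears a fluorine and the ester group, and C7 is a bare methylene end.

C4 and O5 must each find a partner on the alkene, and the alkene offers two ends. That gives us a fork. One branch is the substituted carbon at oxygen path. Here C4-C7 and O5-C2 are the new bonds: `C=C[C:4]#[N+:1][O-:5].COC(=O)[C:2](F)=[CH2:7]>>C=C[C:4]1=[N:1][O:5][C@@:2](F)(C(=O)OC)[CH2:7]1`. The other branch is the substituted carbon at carbon path. Here C4-C2 and O5-C7 are the new bonds: `C=C[C:4]#[N+:1][O-:5].COC(=O)[C:2](F)=[CH2:7]>>C=C[C:4]1=[N:1][O:5][CH2:7][C@:2]1(F)C(=O)OC`. The products `C=C[C:4]1=[N:1][O:5][C@@:2](F)(C(=O)OC)[CH2:7]1` and `C=C[C:4]1=[N:1][O:5][CH2:7][C@:2]1(F)C(=O)OC` each hold a five-membered ring. On both branches the C2-C7 bond drops to a single bond, and the C4-N1 triple bond drops to a double bond.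

What would one say from the structures alone? The forecaster reasoned that joining C4 to C2 would force the fluorine and the ester group against the vinyl group. The forecaster reasoned that joining C4 to C7 would avoid that entirely. The forecaster argued that the ester group would polarise the alkene, with C7 the end best suited to accept electron density from C4. The forecaster thought that O5 would then close onto C2, where a carbon bearing both fluorine and oxygen should gain stabilisation. The forecaster expected that the substituted carbon at oxygen path would have the lower barrier, since both effects should point that way. The forecaster judged that the ester group alone might pull toward the other orientation, and that the gap would be clear but limited.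

The level is ωB97M-V/def2-TZVP//B3LYP-D3(BJ)/def2-SVP in the gas phase and the energies are given in electronic energy, unless something else is named; a barrier is counted from the separated molecules. The blind forecast that the substituted carbon at oxygen path would have the lower barrier holds: the barrier in electronic energy above the separated molecules at ωB97M-V/def2-TZVP//B3LYP-D3(BJ)/def2-SVP in the gas phase on the substituted carbon at oxygen path, 11.0 kcal/mol, is lower than that on the substituted carbon at carbon path, 13.9 kcal/mol. On the size of the gap, the blind forecast of 2.5 kcal/mol for the gap by which the substituted carbon at oxygen path would lie below the other, both barriers taken in electronic energy above the separated molecules at ωB97M-V/def2-TZVP//B3LYP-D3(BJ)/def2-SVP in the gas phase, came out 0.4 kcal/mol too small, which counts as a hit. The substituted carbon at oxygen path is favoured over the substituted carbon at carbon path, of the paths computed, and the barrier in electronic energy above the separated molecules at ωB97M-V/def2-TZVP//B3LYP-D3(BJ)/def2-SVP in the gas phase of the substituted carbon at oxygen path lies 2.9 kcal/mol below that of the substituted carbon at carbon path.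

Now we look at the saddle points themselves. In both paths the reacting atoms form a ring of five atoms, and the ester carbonyl group is s-cis to the reacting C2-C7 double bond. Charges are IAO charges and bond orders are Wiberg bond orders in the IAO basis, at B3LYP-D3(BJ)/def2-SVP. The transition state is early in both paths. We mark C4-C7 at 2.17 Å and O5-C2 at 2.44 Å at the transition state of the substituted carbon at oxygen path. Beside that we write C4-C2 at 2.22 Å and O5-C7 at 2.15 Å at the transition state of the substituted carbon at carbon path.

We take the atoms of the ring one at a time, starting at C4. The charge on C4 at the transition state of the substituted carbon at carbon path, 0.05 e, and that at the transition state of the substituted carbon at oxygen path, 0.05 e, are about the same. Then we turn to O5 and the two alkene carbons. On one branch we note -0.30 e on O5 at the transition state of the substituted carbon at oxygen path, -0.33 e on C7 and 0.26 e on C2. On the other we note -0.28 e on O5 at the transition state of the substituted carbon at carbon path, 0.19 e on C2 and -0.24 e on C7.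

Past the saddle points come the two products. The reaction energy in electronic energy between the separate, relaxed molecules of the two sides at ωB97M-V/def2-TZVP//B3LYP-D3(BJ)/def2-SVP in the gas phase on the substituted carbon at carbon path, -46.7 kcal/mol, is higher than that on the substituted carbon at oxygen path, -55.9 kcal/mol. Back at the two barriers, the barrier in electronic energy above the separated molecules at B3LYP-D3(BJ)/def2-SVP in the gas phase on the substituted carbon at oxygen path, 5.8 kcal/mol, is lower than that on the substituted carbon at carbon path, 9.0 kcal/mol.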